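`CC(=O)O/[CH:6]=[CH:7]/[CH:4]=[CH2:1].O=C[CH:8]=[CH2:3]`

I start with the drawings. `[CH2:1]=[CH:4]/[CH:7]=[CH:6]/OC(C)=O` is a diene with an acetoxy group on C6, one end of the diene. C1 is the other end, a bare methylene. The partner is an alkene with C3 as its methylene end and C8 as the carbon bearing the group. In `[CH2:3]=[CH:8]C=O` that group is formyl. In `[CH2:3]=[CH:8]C(=O)OC` it is methoxycarbonyl. Nothing else differs. I commit to the bonds: C1-C3 forms, C6-C8 forms, and C4-C7 rises to a double bond, while C1-C4, C6-C7 and C3-C8 drop to single bonds. So the change sits right on C8, an atom that gains a bond.

Now the expectation from the structures. The forecaster reasoned that the formyl group would withdraw more strongly from the alkene. It argued that the alkoxy oxygen of the ester would feed its own carbonyl and dilute that pull. The forecaster expected a smaller orbital gap to the diene for the formyl member. It thought that the smaller formyl group would have less contact in the endo arrangement. The forecaster concluded that the formyl member would have the lower barrier. It guessed a definite size for the gap as well.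

Energies next. Energies are given in electronic energy at ωB97M-V/def2-TZVP//B3LYP-D3(BJ)/def2-SVP in the gas phase, unless something else is named, and a barrier is counted from the separated molecules. The blind forecast that the formyl member would have the lower barrier does not hold: the barrier in electronic energy above the separated molecules at ωB97M-V/def2-TZVP//B3LYP-D3(BJ)/def2-SVP in the gas phase for the formyl member, 14.6 kcal/mol, is higher than that for the methoxycarbonyl member, 13.4 kcal/mol. The blind forecast of 2.5 kcal/mol for the gap by which the formyl member would lie below the other, both barriers taken in electronic energy above the separated molecules at ωB97M-V/def2-TZVP//B3LYP-D3(BJ)/def2-SVP in the gas phase, came out 3.7 kcal/mol too large. In the calculation, the barrier in electronic energy above the separated molecules at ωB97M-V/def2-TZVP//B3LYP-D3(BJ)/def2-SVP in the gas phase of the formyl member lies 1.2 kcal/mol above that of the methoxycarbonyl member.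

I go to the transition states now. The charges are IAO charges and the bond orders are of Wiberg's kind, in the IAO basis, at B3LYP-D3(BJ)/def2-SVP. The transition state is early in both members. The group sits on C8. The bond to ask about is C6-C8. At the transition state of the formyl member, C6-C8 is less advanced than C1-C3. I check the other member the same way. C1-C3 is further along than C6-C8 at the transition state of the methoxycarbonyl member. Now I set the reacting atoms and both bonds side by side. The two members are about the same in the share of its change in bond order that C1-C3 has made, the share of its change in bond order that C6-C8 has made, the charge on C1, the charge on C6, the charge on C3 and the charge on C8, all at the transition state.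

Where does the step end? The reaction energy in electronic energy between the separate, relaxed molecules of the two sides at ωB97M-V/def2-TZVP//B3LYP-D3(BJ)/def2-SVP in the gas phase for the formyl member, -45.5 kcal/mol, is higher than that for the methoxycarbonyl member, -48.1 kcal/mol. One more comparison remains. The barrier in electronic energy above the separated molecules at B3LYP-D3(BJ)/def2-SVP in the gas phase for the methoxycarbonyl member, 5.5 kcal/mol, is lower than that for the formyl member, 7.0 kcal/mol.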